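Three bonds are named in the step `c1(c(cccc1)Cl)-c1ccsc1/[CH:9]=[N:6]/c1ccc(F)cc1.C1C[N:4]([C:3]2CCOC[CH:2]=2)[C@@H](C1)[C:10](=O)[OH:11]>>C1CC/[N+:4]([C@@H]1[C:10]([O-:11])=O)=[C:3]1/[C@H:2](COCC1)[C@H:9](c1c(ccs1)-c1ccccc1Cl)[NH:6]c1ccc(cc1)F`: C9-C2 and N6-H11 form, and H11-O11 breaks. The drawing shows an addition of a proline enamine to an imine. In the reactants, H11 is bonded to O11 of the carboxylic acid group, N6 is double-bonded to C9, and C2 is double-bonded to C3, which bears N4. In the product, C3-C2 becomes single, N4-C3 becomes a double bond, and N6-C9 becomes single. Both reactants are neutral as drawn, whereas the product carries a positive formal charge on N4 and a negative one on O11. How high is the saddle point of this step? How much does that height depend on the kind of energy quoted, and on the zero of the count? What energy separates the two sides of the step?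

Throughout, the measure is gas-phase electronic energy, from the separated molecules, unless noted. The origin of the energies and structures is a neural network potential named OrbMol v2. For this step the computation returns a 5.2 kcal/mol barrier, in electronic energy, above the separated molecules. The path was followed from a single initial conformer.

In the treatment after Grimme, the entropy of each vibration lies between that of a harmonic oscillator and that of a free rotor, the softer the vibration the closer to the rotor, while zero-point energy and enthalpy stay harmonic. In free energy (298 K, 1 atm, Grimme's treatment of low modes), the barrier from the separated molecules is 17.5 kcal/mol higher than in electronic energy. The saddle point then stands at a 22.7 kcal/mol barrier, in free energy, above the separate molecules.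

From where is the barrier counted? The two partners may be taken apart, or bound to each other in a minimum of their own. The second choice gives a 19.2 kcal/mol barrier, in electronic energy, above the partners' complex. Put as a gap between the two zeros, the electronic barrier is 14.0 kcal/mol higher from the complex of the two partners than from the separated molecules. The free-energy counterpart is a 20.6 kcal/mol barrier, in free energy, above the complex of the two partners.

Where does the step lead? This step has a 5.0 kcal/mol reaction energy, in electronic energy, from one end of the path to the other (from the complex, not from the isolated molecules). The potential was trained to match ωB97M-V/def2-TZVPD. To match DFT on steps of this kind, the energy of the saddle point was lowered by three tenths of a kcal/mol. Zero-point energy is missing from the electronic energies, and a hydrogen moves in this step.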